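`C[C:6](C)=[S+:7][O-:1].O=[N+]([O-])c1cccc([C:3]#[CH:8])c1`

Between C6, C8, O1 and C3, which bonds have to be made, and does any have to be broken, in `C[C:6](C)=[S+:7][O-:1].O=[N+]([O-])c1cccc([C:3]#[CH:8])c1>>C[C:6]1(C)[S:7][O:1][C:3](c2cccc([N+](=O)[O-])c2)=[CH:8]1`? As drawn, from left to right, this step is a 1,3-dipolar cycloaddition of a sulfine (a thiocarbonyl oxide) to an alkyne.

Two bonds form: C6-C8 and O1-C3. Each joins one reactant to the other. No bond breaks outright.

What becomes of the bonds already present? C6-S7 drops to a single bond. C8-C3 is a triple bond in the alkyne and drops to a double bond. S7-O1 is drawn as a single bond on either side of the arrow.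

What does the sulfine bring to these atoms? C6 carries two methyl groups and is double-bonded to S7. S7 carries a formal positive charge. O1, bonded to S7 alone, carries a formal negative charge.

What does the alkyne bring? C8 is the terminal carbon and bears one hydrogen. C3 is the internal carbon and bears a benzene ring. That ring also carries a nitro group, and a single ring carbon lies between the carbon holding the nitro group and the carbon holding C3.

Which end of the alkyne goes to which atom of the sulfine? The carbon end, C6, bonds to the hydrogen-bearing C8. The oxygen end, O1, bonds to the aryl-bearing C3.

What is new in the product? A ring closes through C6, S7, O1, C3 and C8, with C8-C3 as its one double bond. C6 now bears its two methyl groups beside its bonds to S7 and C8, and neither S7 nor O1 carries a formal charge.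

On geometries from B3LYP-D3(BJ)/def2-SVP throughout: electronic energies in the gas phase, with barriers from the separated molecules. -8.1 kcal/mol: by so much this step's barrier moves from B3LYP/def2-SVP, 20.5 kcal/mol, to B3LYP-D3(BJ)/def2-SVP, 12.4 kcal/mol. That move has a median of -8.9 kcal/mol in its class (511 steps computed alike) and runs from -10.6 kcal/mol to -6.8 kcal/mol in eight of ten: this step lies inside that span. A next step of this class computed alike: its barrier at B3LYP/def2-SVP plus the class's median, give or take 2.1 kcal/mol, is what to expect at B3LYP-D3(BJ)/def2-SVP: it held in eight of ten or more of these steps. This step's own sum, 11.6 kcal/mol, misses its barrier at B3LYP-D3(BJ)/def2-SVP by 0.8 kcal/mol: within the allowance. Oxidised sulfur needs a larger basis than def2-SVP. On the same geometries the more reliable ωB97M-V/def2-TZVP gives this step a barrier of 23.0 kcal/mol.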